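The forecaster in this case had the drawn structures, the list of bonds that change, the level of theory and the medium. It had none of the numbers of the calculation: no energy, no length, no bond order. The step as drawn is `[H]/N=C(\N)[N:2](C)[CH2:5][CH2:9]C>>[H]/N=C(N)/[N+:2](C)=[C-:5]/[H].C[CH3:9]`.

The reactant, `[H]/N=C(\N)[N:2](C)[CH2:5][CH2:9]C`, has a nitrogen, N2, that carries a methyl group, the central carbon of the guanidine unit and a propyl chain. C5 is the chain carbon bound to N2, C9 is its neighbour along the chain, and C9 bears the terminal methyl group. Two fragments stand on the right. One is `[H]/[C-:5]=[N+:2](C)/C(N)=N/[H]`, in which N2 is drawn with a positive formal charge and a double bond to C5, and C5 is drawn with a negative formal charge and one hydrogen. The other is ethane, `C[CH3:9]`. Reading across, C5-C9 breaks, C5-H5 breaks and C9-H5 forms, so that H5 moves from C5 to C9, and C5-N2 rises to a double bond.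

From these structures the forecaster reasoned that C5 would lose both H5 and C9 in one motion. It pictured a tight three-centre arrangement, with H5 passing from C5 to C9 across the breaking bond. It reasoned that the electrons in such an arrangement would be poorly delocalized and that the geometry should be costly in energy. The forecaster thought the product side would be high in energy, with a divalent carbon at C5 supported by the lone pair of N2 alone. It reasoned that the transition state should therefore resemble the products. It expected the carbon-carbon bond to be largely broken there, and it expected H5 to be still in contact with C5 on the way to C9. The forecaster concluded that the transition state would be late. It guessed one stretched length for C5-C9 and one for C5-H5, and it guessed a barrier from the same reasoning.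

Throughout what comes next, energies are given in electronic energy at ωB97M-V/def2-TZVP//B3LYP-D3(BJ)/def2-SVP in the gas phase, unless something else is named, and a barrier is counted from the minimum at the reactant end of the path. The calculation gives a barrier of 79.5 kcal/mol in electronic energy above the minimum at the reactant end of the path at ωB97M-V/def2-TZVP//B3LYP-D3(BJ)/def2-SVP in the gas phase. The blind forecast of 85.0 kcal/mol for the barrier in electronic energy above the minimum at the reactant end of the path at ωB97M-V/def2-TZVP//B3LYP-D3(BJ)/def2-SVP in the gas phase came out 5.5 kcal/mol too high. The same path has a 50.0 kcal/mol reaction energy in electronic energy between the minima at the two ends of the path at ωB97M-V/def2-TZVP//B3LYP-D3(BJ)/def2-SVP in the gas phase.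

The geometry at the top of the climb is the next question. The path has a single stage, and its saddle point has a single imaginary frequency of 1160i cm-1.

Consider C5-H5. The optimised reactant has C5-H5 measuring 1.10 Å at the reactant end of the path, and the optimised saddle point has C5-H5 measuring 1.20 Å at the transition state. The forecast of 1.45 Å for C5-H5 came out 0.25 Å too long.

For the carbon-carbon bond, the two points of comparison are C5-C9 measuring 1.53 Å at the reactant end of the path and C5-C9 measuring 2.27 Å at the transition state. On this distance, the forecast of 2.15 Å for C5-C9 came out 0.12 Å too short, which counts as a hit.

The bond that forms appears as C9-H5 measuring 1.45 Å and then as C9-H5 measuring 1.10 Å at the product end of the path. Set beside the hydrogen's old bond, C9-H5 at the transition state, 1.45 Å, is longer than C5-H5, 1.20 Å. The motion across the saddle point divides as follows in the calculation: C9-H5 makes up 82% of the stretching of the three forming and breaking bonds in the imaginary mode; C5-H5 makes up 17% of the stretching of the three forming and breaking bonds in the imaginary mode, and C5-C9 makes up 1% of the stretching of the three forming and breaking bonds in the imaginary mode.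

There remains the question of where along the path the saddle point stands. The bond orders are of Wiberg's kind, in the IAO basis and the charges are IAO charges, at B3LYP-D3(BJ)/def2-SVP. Among the atoms, the reactant has a charge of -0.12 e on C5 at the reactant end of the path, and the transition state has a charge of -0.30 e on C5 at the transition state. The terminus of the migration, C9, goes with a charge of -0.24 e on C9 at the reactant end of the path and a charge of -0.32 e on C9 at the transition state. The migrating atom has a charge of 0.11 e on H5 at the reactant end of the path and a charge of 0.18 e on H5 at the transition state.

Among the bonds, the computed structure has C5-C9 with a bond order of 0.52, C5-H5 with a bond order of 0.65 and C9-H5 with a bond order of 0.29. Alongside them stands C5-N2 with a bond order of 1.28. C5-C9 has made 48% of its change in bond order, and C5-H5 has made 32% of its change in bond order. C9-H5 has made 30% of its change in bond order, and the three forming and breaking bonds have made 37% of their change in bond order on average. The calculation also records a synchronicity of 0.84 at the transition state. As to the position of the saddle point along the path, the blind forecast that the transition state would be late does not hold: the saddle point is early.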